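Bonds to make, read off `C=CC[N+:8](=[CH2:5])[O-:4].C=CC[CH:2]=[CH2:6]>>C=CC[N:8]1[CH2:5][CH2:6][C@H:2](CC=C)[O:4]1`: C5-C6 and O4-C2, both new on the product side. As drawn, from left to right, this step is a 1,3-dipolar cycloaddition of a nitrone to an alkene. As drawn, no pair of atoms comes apart. C5-N8 drops to a single bond, and C6-C2 drops to a single bond. On the left stands the nitrone `C=CC[N+:8](=[CH2:5])[O-:4]`: N8 has the formal positive charge and bears an allyl group, a double bond to the methylene carbon C5 and a single bond to O4, which has the formal negative charge. The other reactant is `C=CC[CH:2]=[CH2:6]`, a five-carbon chain with a double bond at each end; the one that reacts joins C2 to the terminal methylene C6, and C2 bears one hydrogen and an allyl group. On the right stands one neutral molecule, `C=CC[C@H:2]1[CH2:6][CH2:5][N:8](CC=C)[O:4]1`, an isoxazolidine: a saturated five-membered ring in the order N8, C5, C6, C2, O4, with O4 bonded back to N8. The formal charges on N8 and O4 are gone. The ring nitrogen N8 and the ring carbon C2 each bear an allyl group, and C2 is a stereocentre, drawn with one configuration. The energies are electronic, in the gas phase; only the level of the energy changes: the geometries are those of B3LYP-D3(BJ)/def2-SVP; reaction energies are differences between the separate, relaxed molecules of the two sides. At B3LYP/def2-SVP this step's reaction energy is -26.3 kcal/mol; at B3LYP-D3(BJ)/def2-SVP it is -34.3 kcal/mol; that is a shift of -8.0 kcal/mol. Within the class, over 482 counted steps, the shift has a median of -7.4 kcal/mol, eight of ten from -9.0 kcal/mol to -6.1 kcal/mol; this step, one of those counted, lies inside that span. For a further step in this class, the reaction energy at B3LYP-D3(BJ)/def2-SVP is estimated as the one at B3LYP/def2-SVP less 7.4 kcal/mol, allowing 1.6 kcal/mol, as far as that span reaches from the median; such a margin covers the move from one level to the other and says nothing of the error left at the second. On this step: -26.3 kcal/mol less 7.4 kcal/mol gives -33.7 kcal/mol; at B3LYP-D3(BJ)/def2-SVP the calculation gives -34.3 kcal/mol, 0.6 kcal/mol away, inside the margin.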